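Student: In `N/[N:1]=[C:3](\[O-])[N@@H+:2](O)[CH3:8]>>N[N:1]([C:3](=O)[NH:2]O)[CH3:8]`, which bonds change, and how high is the barrier for handing the methyl group over?

Tutor: Let us read the drawing of the reactant, `N/[N:1]=[C:3](\[O-])[N@@H+:2](O)[CH3:8]`. The methyl carbon C8 sits on N2, and N2 carries four substituents: the methyl group, a hydroxyl group, a hydrogen and the carbon C3. That gives N2 a formal positive charge. C3 bears an oxygen with a formal negative charge and is drawn with a double bond to N1. N1 in turn carries an amino group. In the product, `N[N:1]([C:3](=O)[NH:2]O)[CH3:8]`, the methyl group stands on N1, the oxygen on C3 is drawn as a carbonyl oxygen, and neither formal charge remains.

Setting the two drawings side by side gives the list of changes. C8-N2 breaks. C8-N1 forms. N1-C3 drops to a single bond. The hydroxyl group and the hydrogen stay on N2, and the amino group stays on N1. The reacting atoms C8, N2, C3 and N1 form a ring of four atoms at the saddle point, with the methyl carbon held between two nitrogens that are both bonded to C3.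

That raises the questions. How far from each nitrogen is the methyl carbon at the saddle point? Which of the two bonds to C8 has changed by the greater share? What holds the carbon in place there?

On the distances, the calculation gives this comparison: C8-N1 at the transition state, 2.24 Å, is longer than C8-N2, 2.13 Å. For the next question a convention is needed: charges are IAO charges and bond orders are Wiberg bond orders in the IAO basis, at B3LYP-D3(BJ)/def2-SVP on the data set's geometries. With that in hand, the calculation finds a bond order of 0.40 for C8-N2 at the transition state and a bond order of 0.38 for C8-N1. Measured as shares of each bond's change, C8-N2 has made 60% of its change in bond order, and C8-N1 has made 37% of its change in bond order. On the two bonds to the methyl carbon, at the transition state, C8-N2 is further along than C8-N1. Does the saddle point look like one side or the other? By the calculation, the two forming and breaking bonds have made 49% of their change in bond order on average at the transition state, and this is a central transition state.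

What about the backbone of the four-membered ring? There the calculation gives a bond order of 1.40 for N1-C3 at the transition state and a bond order of 0.90 for N2-C3.

Is the methyl carbon positive while it sits between the two nitrogens? The calculated picture has C8 with a charge of -0.28 e, beside N1 with a charge of -0.28 e and N2 with a charge of -0.11 e.

Now to your second question, the energies, and here a convention comes in as well: barriers are counted from the reactant as the data set optimised it on its own; unless something else is named they are given in electronic energy, in the gas phase, at B3LYP-D3/TZVP. Bond orders and charges are ours, at B3LYP-D3(BJ)/def2-SVP on the geometries of the RGD1 data set; the energies are that set's own, at B3LYP-D3/TZVP; the set assigned the saddle point to this reaction with a trained classifier, and it reports no path followed from it at a DFT level. The data set lists this step in the opposite direction: the side told here as the reactant is the one that it lists as the product, and the barrier told here is counted from the data set's own energies of the saddle point and of that side. For the shift of the methyl group the calculation gives a barrier in electronic energy at B3LYP-D3/TZVP in the gas phase (above the reactant as the data set optimised it on its own) that comes to 60.8 kcal/mol. How do the charged drawing and the neutral one compare? Between the two sides the calculation gives a reaction energy in electronic energy at B3LYP-D3/TZVP in the gas phase (between the molecules of the two sides, each as the data set optimised it on its own) that comes to -17.2 kcal/mol. For the way back, the calculation gives a 78.0 kcal/mol reverse barrier in electronic energy at B3LYP-D3/TZVP in the gas phase (above the product as the data set optimised it on its own).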